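In `Cl[C:9]([CH:7]=[CH2:4])=[CH2:2].N#C[C:3]#[C:1]C#N>>N#C[C:3]1=[C:1](C#N)[CH2:2][C:9](Cl)=[CH:7][CH2:4]1`, the drawing places a chlorine atom on C9, an inner carbon of the diene, and a cyano group on each of the alkyne carbons C1 and C3. The step drawn here, read from left to right, is a Diels-Alder reaction with an alkyne as the dienophile.

Two molecules stand on the left side. The diene `[CH2:4]=[CH:7][C:9](=[CH2:2])Cl` is a chain of four carbon atoms, C2, C9, C7 and C4, with double bonds at C9-C2 and C7-C4 and a methylene end at each of C2 and C4. The alkyne `N#C[C:3]#[C:1]C#N` has its triple bond at C3-C1. One molecule stands on the right side: `N#C[C:3]1=[C:1](C#N)[CH2:2][C:9](Cl)=[CH:7][CH2:4]1`, a ring of six carbon atoms. The new bonds on the product side are two: C4-C3 forms and C2-C1 forms. No link between two atoms is gone from the drawing; what is lost lies in the multiple bonds. C9-C2 drops to a single bond, C4-C7 drops to a single bond, and C3-C1 drops to a double bond, while C7-C9 rises to a double bond. The chlorine atom makes the two ends of the diene different as drawn: the methylene carbon C2 is bonded to the chlorine-bearing C9, whereas C4 is bonded to C7. C1 and C3 carry the same group, so the drawing has one product whichever alkyne carbon bonds to C2.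

The class is one in which two molecules become one; each reaction energy is the difference between the separate, relaxed molecules of the two sides: what the product side has, less what the reactant side has; everything here is at B3LYP-D3(BJ)/def2-SVP in the gas phase, the geometries and harmonic frequencies too. The electronic reaction energy of this step, -67.0 kcal/mol, becomes -62.7 kcal/mol with zero-point energy: the correction amounts to +4.3 kcal/mol. The correction is a change in zero-point energy, the energy that every vibration keeps even at absolute zero: one molecule made from two has more vibrations than the two had together. Taking every class together, over 22,029 computed steps in which two molecules become one, none larger than 28 non-hydrogen atoms, the corrections centre on a median of +4.5 kcal/mol, with four in five between +3.4 kcal/mol and +5.6 kcal/mol; so a step of no known class is estimated by its electronic reaction energy plus 4.5 kcal/mol, with 1.1 kcal/mol as the margin. That count is mostly of cycloadditions, though, and a whole class of any kind can lie outside its margin. Narrowed to this class (121 counted steps) the median correction is +4.5 kcal/mol and four in five fall between +3.7 kcal/mol and +5.2 kcal/mol; this step lies inside that range. On a further step of the class the estimate of the reaction energy with zero-point energy is its electronic reaction energy plus 4.5 kcal/mol, give or take 0.8 kcal/mol, as far as that range reaches from the median; neither margin says how accurate a reaction energy is at this level: each measures the spread of the correction. This step by the coarser rule: -62.5 kcal/mol, against -62.7 kcal/mol from the calculation, a gap of 0.2 kcal/mol, inside that rule's margin of 1.1 kcal/mol. By the class's rule the estimate is -67.0 kcal/mol plus 4.5 kcal/mol, or -62.5 kcal/mol: a gap of 0.2 kcal/mol to the computed -62.7 kcal/mol, inside that rule's margin of 0.8 kcal/mol; the two estimates are equally close.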